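In `N#Cc1ccc([N:8]=[N+:6]=[N-:3])cc1.C/[CH:1]=[CH:9]\CC#N>>C[C@@H:1]1[N:8](c2ccc(C#N)cc2)[N:6]=[N:3][C@@H:9]1CC#N`, the azide nitrogen N8 carries a benzene ring with a cyano group in the para position. N6 stands in the middle of the azide and N3 at its open end. On the other side, the alkene carbon C1 bears a methyl group and C9 a cyanomethyl group, and the two substituents are drawn cis across the double bond. Two bonds form, N8-C1 and N3-C9, and these close the five-membered ring of the product. C1-C9 drops to a single bond, and so does N8-N6. As drawn, from left to right, this step is a 1,3-dipolar cycloaddition of an azide to an alkene.

The forecaster reasoned that the para cyano group would lower the azide's empty orbital and make N3 more electrophilic. It reasoned that this should help the reaction somewhat. The forecaster judged that an alkene with no conjugating group at either reacting carbon would offer little in return. It expected an internal alkene to add more slowly than a terminal one. From the structures one would therefore expect a weak interaction between the two molecules and a slow addition. The forecaster reasoned that trading the carbon-carbon pi bond and one nitrogen-nitrogen pi bond for two new single bonds would release energy. It expected the new ring and the three groups on it to reduce that gain.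

How high, then, is the barrier? For the numbers that answer this, here the level is ωB97M-V/def2-TZVP//B3LYP-D3(BJ)/def2-SVP in the gas phase, energies are told in electronic energy and a barrier is measured from the separated molecules, save where something else is named. The calculation gives a 17.7 kcal/mol barrier at ωB97M-V/def2-TZVP//B3LYP-D3(BJ)/def2-SVP in the gas phase, in electronic energy, above the separated molecules. The blind forecast of 24.0 kcal/mol for the barrier in electronic energy above the separated molecules at ωB97M-V/def2-TZVP//B3LYP-D3(BJ)/def2-SVP in the gas phase came out 6.3 kcal/mol too high.

The next question is how far this number moves when the geometries stay fixed and only the energy method changes. The barrier in electronic energy above the separated molecules in the gas phase, always with the saddle point and the minima on both sides as optimised at B3LYP-D3(BJ)/def2-SVP, comes to 11.0 kcal/mol at B3LYP-D3(BJ)/def2-SVP, 14.3 kcal/mol at M06-2X/6-31G(d), 20.3 kcal/mol at M06-2X/def2-TZVP, 20.2 kcal/mol at ωB97X-D/def2-TZVP and 17.7 kcal/mol at ωB97M-V/def2-TZVP. Taking the geometry's own method as the reference, going from B3LYP-D3(BJ)/def2-SVP to M06-2X/6-31G(d)//B3LYP-D3(BJ)/def2-SVP, in electronic energy in the gas phase, raises the barrier, counted from the separated molecules, by 3.3 kcal/mol. In a second comparison, going from B3LYP-D3(BJ)/def2-SVP to M06-2X/def2-TZVP//B3LYP-D3(BJ)/def2-SVP, in electronic energy in the gas phase, raises the barrier, counted from the separated molecules, by 9.3 kcal/mol. In a third, going from B3LYP-D3(BJ)/def2-SVP to ωB97X-D/def2-TZVP//B3LYP-D3(BJ)/def2-SVP, in electronic energy in the gas phase, raises the barrier, counted from the separated molecules, by 9.2 kcal/mol.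

What remains is where the step leads. The path ends with a -23.3 kcal/mol reaction energy at ωB97M-V/def2-TZVP//B3LYP-D3(BJ)/def2-SVP in the gas phase, in electronic energy, between the minima at the two ends of the path. The geometry's own method reports a -18.9 kcal/mol reaction energy at B3LYP-D3(BJ)/def2-SVP in the gas phase, in electronic energy, between the minima at the two ends of the path. The separated molecules yield a -32.9 kcal/mol reaction energy at ωB97M-V/def2-TZVP//B3LYP-D3(BJ)/def2-SVP in the gas phase, in electronic energy, between the separate, relaxed molecules of the two sides. The blind forecast of -21.0 kcal/mol for the reaction energy in electronic energy between the separate, relaxed molecules of the two sides at ωB97M-V/def2-TZVP//B3LYP-D3(BJ)/def2-SVP in the gas phase came out 11.9 kcal/mol too high.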